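In `N#Cc1cccc(N2[CH2:7][CH:6]=[CH:5][CH2:4]2)c1>>N#Cc1cccc(-n2[cH:7][cH:6][cH:5][cH:4]2)c1.[H][H]`, the structures say at once which atoms are involved. The ring nitrogen bears a benzene ring, and that benzene ring carries a cyano group meta to the nitrogen. C4 and C7 are the two methylene carbons, each bonded to the ring nitrogen and each carrying two hydrogens, among them H4 on C4 and H7 on C7. C5 and C6 are the doubly bonded carbons next to them. As drawn, C4-H4 and H7-C7 break and H7-H4 forms. C7-C6 and C5-C4 each rise to a double bond, and C6-C5 drops to a single bond. The nitrogen keeps its substituted benzene ring throughout, and the ring of five atoms stays closed.

The step drawn here, read from left to right, is a loss of dihydrogen from a five-membered ring (a 1,4-elimination across the ring).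

How high does the saddle point between these two sides lie? By how much does that number differ from one level of theory to another? And what separates the two sides themselves?

The saddle point and the minima on both sides were optimised at B3LYP-D3(BJ)/def2-SVP, the geometry's own level. Both B3LYP-D3(BJ)/6-31G(d) and ωB97M-V/def2-TZVP enter as single points on those geometries. Here the level is B3LYP-D3(BJ)/def2-SVP in the gas phase, energies are told in electronic energy and a barrier is measured from the reactant at its lowest located minimum, save where something else is named.

The shift comes before the barriers. With B3LYP-D3(BJ)/def2-SVP as the reference, B3LYP-D3(BJ)/6-31G(d)//B3LYP-D3(BJ)/def2-SVP gives a barrier, counted from the reactant at its lowest located minimum, that is 1.9 kcal/mol higher, in electronic energy in the gas phase.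

Now the barriers themselves, in the same order of levels. For the loss of H7 and H4, the calculation places the saddle point at a barrier of 55.6 kcal/mol in electronic energy above the reactant at its lowest located minimum at B3LYP-D3(BJ)/def2-SVP in the gas phase. The single point with the other basis set returns a barrier of 57.5 kcal/mol in electronic energy above the reactant at its lowest located minimum at B3LYP-D3(BJ)/6-31G(d)//B3LYP-D3(BJ)/def2-SVP in the gas phase. A further single point, with another functional and another basis set, returns a barrier of 56.6 kcal/mol in electronic energy above the reactant at its lowest located minimum at ωB97M-V/def2-TZVP//B3LYP-D3(BJ)/def2-SVP in the gas phase.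

Now the two sides as separate molecules, `N#Cc1cccc(N2CC=CC2)c1` on the left and `N#Cc1cccc(-n2cccc2)c1` with `[H][H]` on the right. Between them stands a reaction energy that comes to 12.7 kcal/mol in electronic energy between the separate, relaxed molecules of the two sides at B3LYP-D3(BJ)/def2-SVP in the gas phase. The first single point yields a reaction energy that comes to 13.3 kcal/mol in electronic energy between the separate, relaxed molecules of the two sides at B3LYP-D3(BJ)/6-31G(d)//B3LYP-D3(BJ)/def2-SVP in the gas phase. The second yields a reaction energy that comes to 12.9 kcal/mol in electronic energy between the separate, relaxed molecules of the two sides at ωB97M-V/def2-TZVP//B3LYP-D3(BJ)/def2-SVP in the gas phase.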